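`[CH:5]#[N+:7][S-:3].CS[CH:6]=[CH2:8]`

What happens to the barrier of this ring closure when the hydrogen on C5 is replaced by a trifluoromethyl group?

Let us begin with the drawing: `[CH:5]#[N+:7][S-:3].CS[CH:6]=[CH2:8]>>CS[C@@H:6]1[S:3][N:7]=[CH:5][CH2:8]1`. On the left, C5 carries a hydrogen and is triple-bonded to N7, and N7 is bound to S3. In the other molecule, `[CH2:8]=[CH:6]SC`, C6 carries a methylthio group and C8 is a methylene end. Two bonds form, C5-C8 and S3-C6, and these atoms end up in one ring with N7, as in `CS[C@H:6]1[CH2:8][CH:5]=[N:7][S:3]1`. Your second case keeps all of this and swaps a single group: `FC(F)(F)[C:5]#[N+:7][S-:3]` has a trifluoromethyl group on C5. That group sits directly on an atom that receives a new bond.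

Before any energy, take the view of a forecaster who saw only these structures. The forecaster reasoned that the sulfur of the methylthio group would feed lone-pair density into the double bond and make C8 the nucleophilic end. It reasoned that C5 would be the electrophilic end of its partner. The forecaster expected the trifluoromethyl group to draw electrons from C5 and to pull down the empty orbital of that partner. The forecaster assumed that the cost of bending the linear partner would be similar for both members. It concluded that the trifluoromethyl member should have the lower barrier, and it guessed how wide the gap would be.

Unless something else is named, an energy here is an electronic energy at ωB97M-V/def2-TZVP on geometries from B3LYP-D3(BJ)/def2-SVP in the gas phase, and a barrier is counted from the separated molecules. The blind forecast that the trifluoromethyl member would have the lower barrier holds: the barrier in electronic energy above the separated molecules at ωB97M-V/def2-TZVP//B3LYP-D3(BJ)/def2-SVP in the gas phase for the hydrogen member, 6.5 kcal/mol, is higher than that for the trifluoromethyl member, 1.4 kcal/mol. On the amount, the blind forecast of 2.5 kcal/mol for the gap by which the trifluoromethyl member would lie below the other, both barriers taken in electronic energy above the separated molecules at ωB97M-V/def2-TZVP//B3LYP-D3(BJ)/def2-SVP in the gas phase, came out 2.6 kcal/mol too small. Read directly across the pair in the calculation, the barrier in electronic energy above the separated molecules at ωB97M-V/def2-TZVP//B3LYP-D3(BJ)/def2-SVP in the gas phase of the trifluoromethyl member lies 5.1 kcal/mol below that of the hydrogen member.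

Next, open up each transition state and look at it bond by bond. By bond order is meant the Wiberg bond order in the IAO basis, by charge the IAO charge, at B3LYP-D3(BJ)/def2-SVP. The transition state is early in both members. The new group stands on C5. The next bond to ask about is C5-C8, the new bond at that atom. In the calculation, C5-C8 at the transition state of the hydrogen member, 2.18 Å, is shorter than that bond at the transition state of the trifluoromethyl member, 2.24 Å. Then turn to the other new bond, S3-C6. The optimised structures give this: S3-C6 at the transition state of the trifluoromethyl member, 3.32 Å, is longer than that bond at the transition state of the hydrogen member, 3.16 Å.

Now take the two atoms of the first molecule that receive these bonds. The charge on C5 at the transition state of the hydrogen member, -0.04 e, is more negative than that at the transition state of the trifluoromethyl member, 0.03 e, and the charge on S3 at the transition state of the hydrogen member, -0.07 e, is more negative than that at the transition state of the trifluoromethyl member, -0.02 e. On the alkene side, the two members are about the same in the charge on C8 and the charge on C6, all at the transition state.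

Now follow the path past the saddle point to the ring itself, where the reaction energy in electronic energy between the separate, relaxed molecules of the two sides at ωB97M-V/def2-TZVP//B3LYP-D3(BJ)/def2-SVP in the gas phase for the trifluoromethyl member, -64.6 kcal/mol, is lower than that for the hydrogen member, -54.5 kcal/mol. A second pair of barriers is worth setting beside the first: the barrier in electronic energy above the separated molecules at B3LYP-D3(BJ)/def2-SVP in the gas phase for the trifluoromethyl member, -4.6 kcal/mol, is lower than that for the hydrogen member, 0.3 kcal/mol.

And the S3-C6 distance at the transition state, does it go along with the barrier?

In this pair the lower barrier in electronic energy above the separated molecules at ωB97M-V/def2-TZVP//B3LYP-D3(BJ)/def2-SVP in the gas phase goes with the longer S3-C6 distance at the transition state.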